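What does the step `C[N:3]([C:8](N)=[O:4])[C@H:6](C)O>>C/[N:3]=[C:8](\N)[O:4][C@H:6](C)O` do to its bonds, and what barrier belongs to it?

The reactant `C[C@H:6](O)[N:3](C)[C:8](N)=[O:4]` is a urea. Its N3 bears a methyl group, the carbonyl carbon C8 and the stereocentre C6. C8 bears an amino group and the double-bonded O4, and C6 bears a methyl group, a hydroxyl group and a hydrogen. The product is `C/N=C(\N)O[C@H](C)O`, an isomer of the reactant. Sorted by what happens to the bonds, this step stands with steps that start from one molecule, from two public data sets, recomputed at one level, in which likewise a carbon-oxygen bond forms, a carbon-nitrogen bond breaks, a carbon-nitrogen single bond becomes a double bond and a carbon-oxygen double bond becomes a single bond. Of a structure only the changing bonds, and which of them have an atom in common, decide on membership; 10 non-hydrogen atoms is the largest member's size.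

The step starts from this one molecule. N3 and O4 are both neighbours of C8, and C6 is bonded to N3 alone of the two. The reaction exchanges that partner of C6: the new bond C6-O4 forms and C6-N3 breaks. In the same step N3-C8 rises to a double bond and C8-O4 drops to a single bond. At the saddle point the reacting atoms C6, N3, C8 and O4 form a ring of four atoms. The product is an isourea, in which O4 links C8 to C6 and C6 now bears two oxygen atoms, O4 and that of its hydroxyl group. N3 now bears only its methyl group and the double bond to C8, and the drawing places that methyl group cis to the amino group across the double bond.

One level throughout, B3LYP-D3(BJ)/def2-SVP, geometries and harmonic frequencies included; 298.15 K, an ideal gas at 1 atm; in this class one molecule passes through the saddle point; each barrier is taken from the minimum at the reactant end of the path. Zero-point energy, thermal enthalpy and entropy all change on the way up; the first two changes, and minus the temperature times the third, make the electronic barrier a free energy of activation. In electronic energy the barrier is 62.9 kcal/mol, in free energy 60.3 kcal/mol: this step's correction comes to -2.6 kcal/mol. One molecule keeps its translation and nearly all its rotation: the entropy term alone comes to -0.1 kcal/mol. -2.3 kcal/mol is the median correction over 111 of the class's steps, and -3.1 kcal/mol to -1.1 kcal/mol holds four in five of them; the step told here lies inside that range. An estimate for a further step of the class: its electronic barrier with 2.3 kcal/mol taken off, give or take 1.2 kcal/mol; at least four counted steps in five bear that out. Checked on this step itself: 60.6 kcal/mol from the rule, 60.3 kcal/mol from the calculation, a distance of 0.3 kcal/mol, inside the margin.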